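`[CH:3]#[CH:9].COC(=O)c1ccc([S:4][OH:6])cc1>>COC(=O)c1ccc([S@:4]([CH:9]=[CH2:3])=[O:6])cc1`

`[CH:3]#[CH:9].CC(C)(C)[S:4][OH:6]>>CC(C)(C)[S@:4]([CH:9]=[CH2:3])=[O:6]`

Taken from left to right as drawn, each of the two reactions is a syn addition of a sulfenic acid to an alkyne over five centres, giving the vinyl sulfoxide.

The single change between the two structures is the group on S4: the 4-(methoxycarbonyl)phenyl member has a benzene ring there, with a methyl ester on the ring carbon opposite the one bonded to S4, and the tert-butyl member has a carbon bearing three methyl groups. In both members the left-hand side holds two separate molecules: the alkyne, whose C3 and C9 are joined by a triple bond, and the sulfenic acid, in which S4 carries the group and O6, and O6 carries H6. The right-hand side holds one molecule, the vinyl sulfoxide. Two bonds are new there, C3-H6 and C9-S4, and the O6-H6 bond is gone. C3-C9 is drawn as a double bond on the right-hand side, and the sulfur-oxygen bond, single on the left-hand side, is drawn double there. The varied group stands directly on S4 on both sides, an atom whose bonds change. The ester of the 4-(methoxycarbonyl)phenyl member lies further off, separated from S4 by the ring.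

Structures are not part of the comparison: reactants and products are the gas-phase ones in both media; a reaction energy is, for both members, the difference between the separate, relaxed molecules of the two sides, left-hand side subtracted from right-hand side; what is compared throughout is the electronic reaction energy at B3LYP-D3(BJ)/def2-SVP; lower means more negative or less positive, and a lower member is named only where the two differ by more than 1.0 kcal/mol. The reaction energies in the gas phase are -25.2 kcal/mol (the 4-(methoxycarbonyl)phenyl member) and -29.6 kcal/mol (the tert-butyl member): the tert-butyl member is lower in reaction energy by 4.4 kcal/mol. The 4-(methoxycarbonyl)phenyl member's reaction energy in a conductor-like polarizable continuum model of toluene amounts to -23.9 kcal/mol, the tert-butyl member's to -28.8 kcal/mol; the tert-butyl member's reaction energy is the lower of the two, by 4.9 kcal/mol. Subtracting the 4-(methoxycarbonyl)phenyl member's reaction energy from the tert-butyl member's gives the energy of a formal exchange: the tert-butyl member's reaction forwards, the 4-(methoxycarbonyl)phenyl member's backwards. On going from the gas phase to the conductor-like model of toluene the reaction energy of the 4-(methoxycarbonyl)phenyl member shifts by +1.3 kcal/mol, the one of the tert-butyl member by +0.8 kcal/mol; the difference reads -4.4 kcal/mol in the gas phase and -4.9 kcal/mol in the conductor-like model of toluene and so changes by 0.5 kcal/mol. For 279 counted pairs from 200 reactions of the class, this change of medium shifts a reaction energy by 0.6 kcal/mol and the difference within a pair by 0.3 kcal/mol, median sizes; in eight pairs out of ten the difference changes by at most 0.5 kcal/mol; a lower member can be named in the gas phase in 191 pairs: in the conductor-like model of toluene the same member is lower in 181, the other in none, and the call is too close in 10; this pair was itself counted for the class. On a further pair from this class, the difference in the conductor-like model of toluene can be put equal to the one in the gas phase, a rule that is off by 0.5 kcal/mol or less eight times out of ten; of the 191 ranked pairs the ranking survives in 181; one reaction energy alone shifts by 0.6 kcal/mol in the median, at least double the 0.3 kcal/mol of a difference; whether the continuum model is right in itself, these counts do not say. This pair's own difference changes by 0.5 kcal/mol between the two settings, within the rule's 0.5 kcal/mol; the tert-butyl member stays the lower member, in the gas phase and in the conductor-like model of toluene.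

How often such an estimate holds was counted on some computed cases of the class; for further cases it may hold less often.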